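Which groups sit on the reacting atoms of `O=[C:4]1[C@H:8]2[C@H](Cl)C[C@H:5]([CH:6]=[CH:7]2)[O:2]1>>O=[C:4]=[O:2].Cl[C@@H]1C[CH:5]=[CH:6][CH:7]=[CH:8]1`?

As drawn, from left to right, this step is a retro-Diels-Alder loss of carbon dioxide from the bicyclic adduct of a 2-pyrone and an alkene.

What surrounds these atoms in the reactant `O=[C:4]1[C@H:8]2[C@H](Cl)C[C@H:5]([CH:6]=[CH:7]2)[O:2]1`? C4 is a lactone carbonyl carbon: it bears the carbonyl oxygen and is bonded to the ring oxygen O2 and to C8. C8 and C5 are the bridgeheads, and each bears one hydrogen. Three bridges join them: C4 with O2, the alkene carbons C7 and C6, and a carbon bearing chlorine with a methylene group. The chlorine-bearing carbon is bonded to C8, and the methylene group is bonded to C5.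

Which bonds change? Two bonds break, C8-C4 and C5-O2, and the lactone bridge leaves as carbon dioxide. O2-C4 rises to a double bond, and C4 now bears two double bonds to oxygen.

What is new in the carbon ring? C8-C7 and C6-C5 each rise to a double bond, and C7-C6 drops to a single bond. C5, C6, C7 and C8 now form a conjugated diene, and each bears one hydrogen.

B3LYP-D3(BJ)/def2-SVP, gas phase, for energies, geometries and harmonic frequencies alike; in this class one molecule passes through the saddle point, and both barriers count from the reactant at its lowest located minimum.

A barrier with zero-point energy is the electronic barrier plus the change in the energy that vibrations retain at absolute zero.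

This step has an electronic barrier of 30.8 kcal/mol; with zero-point energy it stands at 28.2 kcal/mol: a correction of -2.6 kcal/mol.

413 steps of the class are counted: their median correction is -2.6 kcal/mol, and four of five run from -2.7 kcal/mol to -2.4 kcal/mol; this step's correction lies inside that range.

An estimate for a further step of the class: its electronic barrier with 2.6 kcal/mol taken off, give or take 0.2 kcal/mol; at least four counted steps in five bear that out.

Applied here the rule yields 28.2 kcal/mol, the calculation 28.2 kcal/mol; that leaves 0.0 kcal/mol, which is inside the margin.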